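Start with the ring of five reacting atoms at the saddle point, the ring in which the bonds change, and you meet it in this reaction: `CCC/[C:7](C)=[S+:9]/[O-:4].C[C:8]#[C:6]c1ncco1>>CCC[C@:7]1(C)[S:9][O:4][C:6](c2ncco2)=[C:8]1C`. The step drawn here, read from left to right, is a 1,3-dipolar cycloaddition of a sulfine (a thiocarbonyl oxide) to an alkyne.

Which atoms make up that ring? Walk round it and you pass C7, S9, O4, C6 and C8. Three of them come from the sulfine `CCC/C(C)=[S+]/[O-]`, and two come from the alkyne `CC#Cc1ncco1`.

What does the sulfine look like as drawn? Its reacting chain runs C7, S9, O4: C7 is double-bonded to S9, and S9 is single-bonded to O4. S9 carries a formal positive charge, and O4 carries a formal negative charge. C7 is the carbon end of this unit, and it bears two groups, a propyl group and a methyl group. S9 and O4 bear no further group.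

And the alkyne? C8 and C6 are joined by a triple bond. C8 bears a methyl group. C6 bears an oxazole ring, attached through the ring carbon that stands between the ring's nitrogen and the ring's oxygen. Neither alkyne carbon has a hydrogen.

Which bonds change? Two bonds form, each between the two molecules. C7-C8 is a new bond, joining the carbon end of the sulfine to the alkyne carbon with the methyl group. O4-C6 is a new bond, joining the oxygen end of the sulfine to the alkyne carbon with the oxazole ring. C7-S9 drops to a single bond. The triple bond C8-C6 becomes a double bond. No bond breaks as drawn.

What do you hold at the end? The product `CCC[C@:7]1(C)[S:9][O:4][C:6](c2ncco2)=[C:8]1C` contains a five-membered ring of C7, S9, O4, C6 and C8, with sulfur and oxygen side by side and a carbon-carbon double bond between C6 and C8. The formal charges on S9 and O4 are gone. C7 now has four single bonds, to the propyl group, the methyl group, S9 and C8, and the product is drawn with a defined configuration at that carbon. The methyl group stays on C8, and the oxazole ring stays on C6.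

A bond's progress is the share made of its change in Wiberg bond order from end to end of the path; the energies, electronic, in the gas phase, at B3LYP-D3(BJ)/def2-SVP, count from the complex of the two partners. 26.4 kcal/mol is the barrier, -47.7 kcal/mol the reaction energy. The saddle point in numbers: C7-C8 2.17 Å (bond order 0.37) and O4-C6 2.25 Å (bond order 0.24). On the mean the two forming bonds have come 31% of their way at the saddle point; the 405 steps of its class computed alike show a median of 30%, eight of ten between 28% and 31%: this step lies at the upper edge of that span, within a point of its end. These steps split at their median reaction energy, -57.5 kcal/mol: the more downhill half has its saddle points at a median of 29%, the other half at 30%: within a point of each other: in this class the two halves do not part; this step is of the less downhill half. Over 87 classes computed alike the classes' saddle points lie at a median of 27% in the most downhill third of the classes, by their median reaction energies (-107.9 kcal/mol to -31.5 kcal/mol), of 39% in the middle third and of 51% in the third at the uphill end (-9.5 kcal/mol to +39.7 kcal/mol); this step's class, at -57.5 kcal/mol, stands in the first third; for related steps textbooks know this direction, the more downhill the earlier the saddle point, as the Hammond postulate. Eight of ten or more of the steps of this step's class keep within 2 points of its median; allow for as much on a next step of the class. Oxidised sulfur needs a larger basis than def2-SVP. With the geometries unchanged, a better level, ωB97M-V/def2-TZVP, gives this step a barrier of 33.1 kcal/mol and a reaction energy of -40.8 kcal/mol. At ωB97M-V/def2-TZVP the median reaction energy for this step's class would be about -50 kcal/mol in place of -57.5 kcal/mol.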